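Let me start with the drawing: `C/[C:7](=[CH:8]/[C:5](C(F)(F)F)=[O:9])[O:4][C:1](=O)CC#N>>C[C:7](/[CH:8]=[C:5](/C(F)(F)F)[O:9][C:1](=O)CC#N)=[O:4]`. On the left, C7 carries a methyl group and the ester oxygen O4. C8, with its one hydrogen, links C7 to C5, and C5 carries the trifluoromethyl group and the ketone oxygen O9. C1 is the carbonyl carbon of the ester group on O4, and behind it stands a methylene with the cyano group.

To reach the right-hand structure, O9-C1 forms and O4-C1 breaks. C7-O4 rises to a double bond, and C5-C8 rises to a double bond. O9-C5 drops to a single bond, and C8-C7 drops to a single bond. As drawn, from left to right, this step is a 1,5-shift of an acyl group between the two oxygens of an enol ester of a 1,3-dicarbonyl compound.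

How high is the saddle point between these two esters? And what becomes of that figure when the kind of energy or the starting point of the count is changed? For what comes now, the level is ωB97M-V/def2-TZVP//B3LYP-D3(BJ)/def2-SVP in the gas phase and the energies are given in electronic energy, unless something else is named; a barrier is counted from the reactant at its lowest located minimum.

The bare electronic energy comes first, and the calculation puts the saddle point at a 14.3 kcal/mol barrier in electronic energy above the reactant at its lowest located minimum at ωB97M-V/def2-TZVP//B3LYP-D3(BJ)/def2-SVP in the gas phase. Next in line, with the vibrations at their zero point, stands a 13.6 kcal/mol barrier in electronic energy with zero-point energy above the reactant at its lowest located minimum at ωB97M-V/def2-TZVP//B3LYP-D3(BJ)/def2-SVP in the gas phase. Seen as a shift, going from electronic energy to electronic energy with zero-point energy at B3LYP-D3(BJ)/def2-SVP in the gas phase moves the barrier, counted from the reactant at its lowest located minimum, by 0.7 kcal/mol, which counts as about the same.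

A chemist planning a reaction often thinks in heat terms, and there the step has a 13.1 kcal/mol barrier in enthalpy above the reactant at its lowest located minimum at ωB97M-V/def2-TZVP//B3LYP-D3(BJ)/def2-SVP in the gas phase. For this kind of energy, going from electronic energy to enthalpy at B3LYP-D3(BJ)/def2-SVP in the gas phase lowers the barrier, counted from the reactant at its lowest located minimum, by 1.1 kcal/mol.

The free energy of activation is the free-energy gap between the transition state and the starting material, the quantity that goes into the rate of a step. Here the calculation arrives at a 15.0 kcal/mol barrier in free energy (harmonic, 1 atm) above the reactant at its lowest located minimum at ωB97M-V/def2-TZVP//B3LYP-D3(BJ)/def2-SVP in the gas phase. As a shift, going from electronic energy to free energy (harmonic, 1 atm) at B3LYP-D3(BJ)/def2-SVP in the gas phase moves the barrier, counted from the reactant at its lowest located minimum, by 0.8 kcal/mol, which counts as about the same.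

What happens when the low modes are handled another way? This treatment yields a 14.5 kcal/mol barrier in free energy (low modes after Grimme, 1 atm) above the reactant at its lowest located minimum at ωB97M-V/def2-TZVP//B3LYP-D3(BJ)/def2-SVP in the gas phase. Again as a shift, going from electronic energy to free energy (low modes after Grimme, 1 atm) at B3LYP-D3(BJ)/def2-SVP in the gas phase moves the barrier, counted from the reactant at its lowest located minimum, by 0.2 kcal/mol, which counts as about the same.

The standard state is the next thing to vary. With the harmonic treatment, the step shows a 15.0 kcal/mol barrier in free energy (harmonic, 1 M) above the reactant at its lowest located minimum at ωB97M-V/def2-TZVP//B3LYP-D3(BJ)/def2-SVP in the gas phase. With the low modes after Grimme, it shows a 14.5 kcal/mol barrier in free energy (low modes after Grimme, 1 M) above the reactant at its lowest located minimum at ωB97M-V/def2-TZVP//B3LYP-D3(BJ)/def2-SVP in the gas phase.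

From where is all this counted? The minimum at the reactant end of the path is a starting point of its own, and from there the step has a 14.2 kcal/mol barrier in electronic energy above the minimum at the reactant end of the path at ωB97M-V/def2-TZVP//B3LYP-D3(BJ)/def2-SVP in the gas phase.

Where does the step lead?

The step has a 1.2 kcal/mol reaction energy in electronic energy between the minima at the two ends of the path at B3LYP-D3(BJ)/def2-SVP in the gas phase.

The calculation finds a 1.1 kcal/mol reaction energy in electronic energy between the minima at the two ends of the path at ωB97M-V/def2-TZVP//B3LYP-D3(BJ)/def2-SVP in the gas phase.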